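The question is what barrier and what reaction energy each available level of theory assigns to the step between an alkene and a peracid. In the alkene `C/[CH:4]=[CH:3]/C(F)(F)F`, C4 carries a methyl group and C3 a trifluoromethyl group, and each of these two carbons also bears one hydrogen. In the peracid `C[C:9](=[O:7])[O:2][OH:10]`, the terminal oxygen O10 carries H10 and is bonded through O2 to the carbonyl carbon C9, whose carbonyl oxygen is O7. The step as drawn is `C/[CH:4]=[CH:3]/C(F)(F)F.C[C:9](=[O:7])[O:2][OH:10]>>C[C@@H:4]1[C@@H:3](C(F)(F)F)[O:10]1.C[C:9]([OH:7])=[O:2]`. As drawn, from left to right, this step is an epoxidation of an alkene by a peracid (the Prilezhaev reaction). The new bonds C4-O10 and C3-O10 close a three-membered ring, and C4-C3 drops to a single bond. O10-O2 and O10-H10 break, and the new bond H10-O7 forms. In the acid that remains, C9-O7 drops to a single bond and O2-C9 rises to a double bond.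

The saddle point and the minima on both sides were optimised at B3LYP-D3(BJ)/def2-SVP in the gas phase; each further level is a single point on those geometries. How high is the barrier at the level of the geometry, and what is the energy of reaction? What does each further level give for the same two quantities? Barriers are counted from the separated molecules; unless something else is named they are given in electronic energy, in the gas phase, at B3LYP-D3(BJ)/def2-SVP. In the calculation, the step has a 15.7 kcal/mol barrier in electronic energy above the separated molecules at B3LYP-D3(BJ)/def2-SVP in the gas phase. For the step as a whole, the calculation finds a reaction energy in electronic energy between the separate, relaxed molecules of the two sides at B3LYP-D3(BJ)/def2-SVP in the gas phase that comes to -47.7 kcal/mol.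

The next level differs from that of the geometry in its basis set alone. What barrier does it give? On the same geometries, the step has an 18.1 kcal/mol barrier in electronic energy above the separated molecules at B3LYP-D3(BJ)/def2-TZVP//B3LYP-D3(BJ)/def2-SVP in the gas phase. Its counterpart for the whole step is a reaction energy in electronic energy between the separate, relaxed molecules of the two sides at B3LYP-D3(BJ)/def2-TZVP//B3LYP-D3(BJ)/def2-SVP in the gas phase that comes to -44.6 kcal/mol. Going from B3LYP-D3(BJ)/def2-SVP to B3LYP-D3(BJ)/def2-TZVP//B3LYP-D3(BJ)/def2-SVP, in electronic energy in the gas phase, raises the barrier, counted from the separated molecules, by 2.3 kcal/mol.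

Now the basis set of the geometry returns, with a different functional. Here the step has a 25.5 kcal/mol barrier in electronic energy above the separated molecules at ωB97X-D/def2-SVP//B3LYP-D3(BJ)/def2-SVP in the gas phase. For the whole step there is a reaction energy in electronic energy between the separate, relaxed molecules of the two sides at ωB97X-D/def2-SVP//B3LYP-D3(BJ)/def2-SVP in the gas phase that comes to -53.3 kcal/mol. Going from B3LYP-D3(BJ)/def2-SVP to ωB97X-D/def2-SVP//B3LYP-D3(BJ)/def2-SVP, in electronic energy in the gas phase, raises the barrier, counted from the separated molecules, by 9.8 kcal/mol.

The remaining level differs from that of the geometry in functional and basis set alike. What does it give? On those geometries, the step has a 29.5 kcal/mol barrier in electronic energy above the separated molecules at M06-2X/6-311+G(d,p)//B3LYP-D3(BJ)/def2-SVP in the gas phase. For the whole step it yields a reaction energy in electronic energy between the separate, relaxed molecules of the two sides at M06-2X/6-311+G(d,p)//B3LYP-D3(BJ)/def2-SVP in the gas phase that comes to -54.3 kcal/mol. Going from B3LYP-D3(BJ)/def2-SVP to M06-2X/6-311+G(d,p)//B3LYP-D3(BJ)/def2-SVP, in electronic energy in the gas phase, raises the barrier, counted from the separated molecules, by 13.7 kcal/mol. Outside that comparison, ωB97M-V/def2-TZVP, which benchmarks usually find more accurate, gives this step a barrier of 27.2 kcal/mol on the same geometries. ωB97M-V/def2-TZVP also gives this step a reaction energy of -49.3 kcal/mol, though there it is not clearly the better level.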